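`O=[C:3]=[CH:4]Cl.CC(C)(C)[CH:9]=[O:8]`

C3 is the central carbon of the ketene: it carries the ketene oxygen and is double-bonded to C4, which bears a chlorine and a hydrogen. On the aldehyde, C9 carries a tert-butyl group and a hydrogen and is double-bonded to O8. The reaction is `O=[C:3]=[CH:4]Cl.CC(C)(C)[CH:9]=[O:8]>>CC(C)(C)[C@@H:9]1[C@H:4](Cl)[C:3](=O)[O:8]1`. The product holds a four-membered ring with one oxygen among its ring atoms. The chlorine stays on C4, the tert-butyl group stays on C9, and the ketene oxygen stays on C3 as a carbonyl oxygen outside the ring. Two new bonds form, C4-C9 and C3-O8, while C4-C3 drops to a single bond and C9-O8 drops to a single bond.

From these structures one would expect the two new bonds to close unevenly, because the linear, cumulated ketene should resist a balanced closure. The forecaster reasoned that O8 would attack C3 and that the chlorine on C4 would make C3 more electrophilic. This contact should build C3-O8 and should give the pair a zwitterion-like character with positive charge on C9. The forecaster expected C3-O8 to change before C4-C9. The forecaster also expected a path in two stages, with C3-O8 forming on the ascent and C4-C9 forming mainly on the descent. The forecaster judged that the transition state would be central because one new bond should be largely made and the other barely begun. The forecaster argued that no solvent would stabilise the separated charge. The chlorine should lower the barrier somewhat, and the tert-butyl group should raise it slightly.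

The path can now be followed from the reactant end to the product end. What follows is electronic energy at B3LYP-D3(BJ)/def2-SVP in the gas phase wherever nothing else is named, with each barrier counted from the complex of the two partners. Bond orders are Wiberg bond orders in the IAO basis and charges are IAO charges. On the way up, the molecule offers two distances to watch, C4 to C9 and C3 to O8, each with its bond order. At 24% of the stretch of the path in which the bonds change the electronic energy at B3LYP-D3(BJ)/def2-SVP in the gas phase is 19.7 kcal/mol above the complex of the two partners, with C4-C9 at 2.34 Å (bond order 0.19), C3-O8 at 1.93 Å (0.29).

Where on the path does the transition state lie? The transition state lies at 29% of the stretch of the path in which the bonds change. The blind forecast that the transition state would be central does not hold: judged by how far the bond changes have come, the transition state is early. The calculation gives this saddle point a barrier of 20.3 kcal/mol in electronic energy above the complex of the two partners at B3LYP-D3(BJ)/def2-SVP in the gas phase. Right beside it stands a barrier of 22.1 kcal/mol in electronic energy above the complex of the two partners at ωB97M-V/def2-TZVP//B3LYP-D3(BJ)/def2-SVP in the gas phase. On the height of the climb, the blind forecast of 27.0 kcal/mol for the barrier in electronic energy above the complex of the two partners at B3LYP-D3(BJ)/def2-SVP in the gas phase came out 6.7 kcal/mol too high.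

What of the shape of the path as a whole? The blind forecast that the path would run in two stages does not hold: the path runs in one stage. Do the two new bonds change together or one after the other? C4-C9 reaches half of its change at 42% of the stretch of the path in which the bonds change, and C3-O8 reaches half of its change at 37% of that stretch. The blind forecast that C3-O8 would change before C4-C9 along the path stays open: the calculation does not settle it.

The remaining place to look is the product end of the path, where the four-membered ring stands complete. At 100% of the stretch of the path in which the bonds change the electronic energy at B3LYP-D3(BJ)/def2-SVP in the gas phase is 17.5 kcal/mol below the complex of the two partners, with C4-C9 at 1.62 Å (bond order 0.93), C3-O8 at 1.38 Å (0.99).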